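`Br[C:4]([CH:9]=[CH2:8])=[CH2:7].O=[N+]([O-])c1cccc(C[CH:3]=[O:5])c1`

The ring of atoms in which the bonds change runs through C3, C7, C4, C9, C8 and O5 and closes back on C3, as the drawn step makes plain: `Br[C:4]([CH:9]=[CH2:8])=[CH2:7].O=[N+]([O-])c1cccc(C[CH:3]=[O:5])c1>>O=[N+]([O-])c1cccc(C[C@H:3]2[CH2:7][C:4](Br)=[CH:9][CH2:8][O:5]2)c1`. At the saddle point these reacting atoms form a ring of six atoms, and its shape is exo.

As drawn, from left to right, this step is a hetero-Diels-Alder reaction of a diene with a heterodienophile.

Which bonds change? Two bonds form, C7-C3 and C8-O5, and they tie the two ends of the four-carbon chain to the aldehyde carbon and its oxygen. C3-O5 drops to a single bond. C7-C4 and C9-C8 each drop to a single bond, and C4-C9 rises to a double bond. The bromine stays on C4, and C3 keeps its methylene link to the nitro-substituted benzene ring.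

Where do the structures come from? The saddle point and the minima on both sides were optimised at B3LYP-D3(BJ)/def2-SVP, and each other level here is a single point on those geometries. Three questions stay open. How high is the barrier at each level? How much energy lies between the two sides at each level? How far does each single-point barrier stand from the one at the geometry's own level?

The barrier comes to hand now. What follows is electronic energy at B3LYP-D3(BJ)/def2-SVP in the gas phase, with each barrier counted from the separated molecules, wherever nothing else is named. The calculation finds a 17.1 kcal/mol barrier in electronic energy above the separated molecules at B3LYP-D3(BJ)/def2-SVP in the gas phase. The first single-point level yields a 15.3 kcal/mol barrier in electronic energy above the separated molecules at PBE0-D3(BJ)/def2-SVP//B3LYP-D3(BJ)/def2-SVP in the gas phase. The second single-point level yields a 17.9 kcal/mol barrier in electronic energy above the separated molecules at PBE0-D3(BJ)/def2-TZVP//B3LYP-D3(BJ)/def2-SVP in the gas phase.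

What separates the two ends of the whole step? The optimised structures carry a reaction energy that comes to -30.3 kcal/mol in electronic energy between the separate, relaxed molecules of the two sides at B3LYP-D3(BJ)/def2-SVP in the gas phase. The first single-point level yields a reaction energy that comes to -38.8 kcal/mol in electronic energy between the separate, relaxed molecules of the two sides at PBE0-D3(BJ)/def2-SVP//B3LYP-D3(BJ)/def2-SVP in the gas phase. The second single-point level yields a reaction energy that comes to -33.6 kcal/mol in electronic energy between the separate, relaxed molecules of the two sides at PBE0-D3(BJ)/def2-TZVP//B3LYP-D3(BJ)/def2-SVP in the gas phase.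

That leaves the distance between the barriers, taken in the same order of levels. For the first of them, in electronic energy in the gas phase, the change from B3LYP-D3(BJ)/def2-SVP to PBE0-D3(BJ)/def2-SVP//B3LYP-D3(BJ)/def2-SVP lowers the barrier, counted from the separated molecules, by 1.8 kcal/mol. For the second, in electronic energy in the gas phase, the change from B3LYP-D3(BJ)/def2-SVP to PBE0-D3(BJ)/def2-TZVP//B3LYP-D3(BJ)/def2-SVP moves the barrier, counted from the separated molecules, by 0.8 kcal/mol: the two values count as about the same.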